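`C[C:5]#[N+:4][CH2-:6].COC[C:7]#[C:1]C>>COC[C:7]1=[C:1](C)[C:5](C)=[N:4][CH2:6]1`

`C[C:5]#[N+:4][CH2-:6].CO[C:7]#[C:1]C>>CO[C:7]1=[C:1](C)[C:5](C)=[N:4][CH2:6]1`

Each of the two reactions drawn here, read from left to right, is a 1,3-dipolar cycloaddition of a nitrile ylide to an alkyne.

Both the methoxymethyl member and the methoxy member start from one and the same nitrile ylide. Its reacting core is a chain of three atoms: C5, which carries a methyl group, then the positively charged N4, then C6, a methylene end with the negative charge. The partner in each member is an alkyne with its triple bond between C7 and C1, and C1 carries a methyl group in both. The two ends of the ylide add across that triple bond: C5-C1 forms and C6-C7 forms. C1-C7 is drawn as a triple bond in the alkyne and as a double bond in the product. The carbon-nitrogen triple bond of the ylide is drawn as a double bond in the product. No bond is drawn as breaking apart.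

The one change is the group on C7, an atom that takes on a new bond. In the methoxymethyl member, C7 carries a methylene group bearing a methoxy group, which puts the oxygen one carbon away from C7. In the methoxy member, the oxygen is bonded straight to C7. Each product is a five-membered ring of four carbons and one nitrogen, with two double bonds. Going round the ring, the atoms run N4, C5, C1, C7, C6, and the changed group stays on C7.

Two barriers that lie 1.0 kcal/mol or less apart count as too close to call; a barrier means, for both members, the height above the separated molecules; the numbers compared are electronic energies in the gas phase; both levels use one set of geometries, optimised at B3LYP-D3(BJ)/def2-SVP. The methoxymethyl member's barrier stands at 6.3 kcal/mol and the methoxy member's at 7.9 kcal/mol at B3LYP-D3(BJ)/def2-SVP: the two lie 1.6 kcal/mol apart, and the methoxymethyl member has the lower barrier. For the methoxymethyl member the barrier at B3LYP-D3(BJ)/def2-TZVP is 7.9 kcal/mol, for the methoxy member it is 9.4 kcal/mol; the methoxymethyl member's is the lower by 1.5 kcal/mol. The barriers move by +1.6 kcal/mol for the methoxymethyl member and by +1.5 kcal/mol for the methoxy member between B3LYP-D3(BJ)/def2-SVP and B3LYP-D3(BJ)/def2-TZVP; the gap, the methoxy member's barrier less the methoxymethyl member's, goes from +1.6 kcal/mol to +1.5 kcal/mol: a move of 0.1 kcal/mol. With 242 pairs of 245 reactions of this class counted, 1.6 kcal/mol is the median size of a barrier's move and 0.2 kcal/mol that of a gap's; eight of ten gaps move by 0.6 kcal/mol or less; 167 of the pairs have a gap that is called at B3LYP-D3(BJ)/def2-SVP: at B3LYP-D3(BJ)/def2-TZVP the order is kept in 149 of these, turned round in none and too close to call in 18; this pair is one of those counted. Where a further pair of the class comes in, the gap at B3LYP-D3(BJ)/def2-SVP carries over to B3LYP-D3(BJ)/def2-TZVP as it is, within 0.6 kcal/mol in eight cases of ten; a barrier by itself moves by 1.6 kcal/mol in the median, at least twice as far as a gap (0.2 kcal/mol); these numbers are on the change of level alone, not on how true either level is. This pair's gap moves by 0.1 kcal/mol, within the allowance of 0.6 kcal/mol; the pair's order holds: the methoxymethyl member has the lower barrier at B3LYP-D3(BJ)/def2-SVP and at B3LYP-D3(BJ)/def2-TZVP.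

How often such an estimate holds was counted on some computed cases of the class; for further cases it may hold less often.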